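Let us begin with what the forecaster could see, and what it could not. It had the drawn structures and the bonds that break, and it had no energy, no length and no bond order from the calculation. This is the step on the board: `CC(=O)[C:10]1=[CH:3][C@H:7]2[C:9](=O)[O:2][C@@H:11]1[C:8](c1ccccc1)=[CH:4]2>>O=[C:9]=[O:2].CC(=O)[c:10]1[cH:11][c:8](-c2ccccc2)[cH:4][cH:7][cH:3]1`. As drawn, from left to right, this step is a retro-Diels-Alder loss of carbon dioxide from the bicyclic adduct of a 2-pyrone and an alkyne.

Let us stay with the drawing a moment. The reactant holds a ring of six carbons, spanned by a lactone bridge. C7 and C11 are the bridgeheads, and the bridge between them runs through the carbonyl carbon C9 and the oxygen O2. C10 carries the acetyl group and is drawn double to C3, while C8 carries the phenyl group and is drawn double to C4. Two bonds break, C7-C9 and C11-O2, and they release the bridge as carbon dioxide, where O2-C9 rises to a double bond. The six carbons left behind make up an aromatic ring with the acetyl and phenyl groups on it.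

From this drawing, the forecaster reasoned that carbon dioxide and a new aromatic ring would supply a very large driving force. The forecaster concluded that the transition state should therefore lie early on the path. The forecaster reasoned that gaining the aromatic ring would keep the barrier beneath that of a comparable loss giving nonaromatic products. The forecaster judged C11-O2 to be the weaker of the pair, and it expected C7-C9 to be stretched but less extended. The forecaster pictured the carbon-oxygen bond as the longer of the two at the transition state. The forecaster concluded with one number for the barrier and one for each of the two lengths.

We leave that on the left of the board and turn to the calculation. It locates a saddle point with a single imaginary frequency of 596i cm-1. Let us take C7-C9 as our opening bond. The optimised structures start it with C7-C9 at 1.55 Å at the reactant end of the path and take it to C7-C9 at 1.77 Å at the transition state. The forecast of 2.00 Å for C7-C9 was 0.23 Å too long.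

Now the other bond on the bridge. Here the computed path has C11-O2 at 1.46 Å at the reactant end of the path and C11-O2 at 1.90 Å at the transition state. The forecast of 2.10 Å for C11-O2 was 0.20 Å too long.

Lengths alone leave us wanting a yardstick for the bonds: the bond orders are of Wiberg's kind, in the IAO basis and the charges are IAO charges, at B3LYP-D3(BJ)/def2-SVP. On the bridge we find C7-C9 with a bond order of 0.62 at the transition state and C11-O2 with a bond order of 0.47, and the bond that stays with the departing molecule appears as O2-C9 with a bond order of 1.40. Around the carbon ring, the two bonds drawn double stand as C4-C8 with a bond order of 1.65 and C3-C10 with a bond order of 1.60. At the bridgehead C7 we write C7-C4 with a bond order of 1.10 and C7-C3 with a bond order of 1.13. At the bridgehead C11 we write C8-C11 with a bond order of 1.12 and C11-C10 with a bond order of 1.15.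

We add the charges on the bridge to the board. O2 carries -0.33 e on O2 at the reactant end of the path and -0.39 e on O2 at the transition state. C9 carries 0.52 e on C9 at the reactant end of the path and 0.53 e on C9 at the transition state.

How far along is the saddle point, then? C7-C9 has covered 31% of the way to its product bond order, and C11-O2 has covered 48% of the way to its product bond order. On average the two breaking bonds stand at 39% of their change in bond order. The blind forecast that the transition state would be early holds: the transition state is early.

What of the shape of the whole path? Along the path the bonds change in one stage, with a synchronicity of 0.78 at the transition state. In the motion over the saddle point, C7-C9 makes up 47% of the stretching of the two breaking bonds in the imaginary mode, and C11-O2 makes up 53% of the stretching of the two breaking bonds in the imaginary mode.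

That leaves the energies, and we should fix our convention for them on the board. What follows is free energy (low modes after Grimme, 1 atm) at ωB97M-V/def2-TZVP on geometries from B3LYP-D3(BJ)/def2-SVP in the gas phase wherever nothing else is named, with each barrier counted from the reactant at its lowest located minimum. For the step from end to end we note a reaction energy in free energy (low modes after Grimme, 1 atm) between the separate, relaxed molecules of the two sides at ωB97M-V/def2-TZVP//B3LYP-D3(BJ)/def2-SVP in the gas phase that comes to -55.3 kcal/mol.

Two continuum media come next. Going from the gas phase to the SMD (solvation model based on density) continuum model of toluene at B3LYP-D3(BJ)/def2-SVP, in electronic energy, moves the barrier, counted from the reactant at its lowest located minimum, by 0.3 kcal/mol, which counts as about the same. Going from the gas phase to the SMD (solvation model based on density) continuum model of acetonitrile at B3LYP-D3(BJ)/def2-SVP, in electronic energy, moves the barrier, counted from the reactant at its lowest located minimum, by 0.9 kcal/mol, which counts as about the same.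

Now the climb itself, which we write out in a single line across the board. The barrier in free energy (low modes after Grimme, 1 atm) above the reactant at its lowest located minimum in the gas phase, always with the saddle point and the minima on both sides as optimised at B3LYP-D3(BJ)/def2-SVP, comes to 15.4 kcal/mol at B3LYP-D3(BJ)/def2-SVP, 20.6 kcal/mol at M06-2X/6-31G(d), 18.9 kcal/mol at PBE0-D3(BJ)/def2-SVP, 17.4 kcal/mol at PBE0-D3(BJ)/def2-TZVP and 19.4 kcal/mol at ωB97M-V/def2-TZVP. The blind forecast of 27.0 kcal/mol for the barrier in free energy (low modes after Grimme, 1 atm) above the reactant at its lowest located minimum at ωB97M-V/def2-TZVP//B3LYP-D3(BJ)/def2-SVP in the gas phase was 7.6 kcal/mol too high.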